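`[CH:7]#[N+:1][NH-:2].CC[C:6](C(=O)OC)=[CH2:4]`

The ring in which the bonds change has five atoms at the saddle point, C7, N1, N2, C6 and C4, and all five carry their labels in `[CH:7]#[N+:1][NH-:2].CC[C:6](C(=O)OC)=[CH2:4]>>CC[C@@:6]1(C(=O)OC)[NH:2][N:1]=[CH:7][CH2:4]1`. In this transition state the ester carbonyl group is s-cis to the reacting C4-C6 double bond.

What does each partner bring to that ring? One partner, `[CH:7]#[N+:1][NH-:2]`, brings a chain of three atoms. C7 is a carbon with one hydrogen, joined by a triple bond to N1, and N1 is joined by a single bond to N2, which carries one hydrogen. As drawn, N1 bears a formal positive charge and N2 a formal negative charge, so the chain is neutral overall. The other partner, `[CH2:4]=[C:6](CC)C(=O)OC`, brings two atoms: the methylene end C4 and its neighbour C6, joined by a double bond. C6 also carries an ethyl group and a methyl ester group, and it has no hydrogen.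

Which atoms join? The chain has two ends, C7 and N2, and the double bond has two ends, C4 and C6. The drawn product pairs C7 with C4 and N2 with C6. Two bonds form, C7-C4 and N2-C6, and both belong to the same step.

What becomes of the bonds already present? C7-N1 drops to a double bond. C4-C6 drops to a single bond. N1-N2 is drawn as a single bond on both sides of the arrow. The product as drawn carries no formal charge on N1 or N2.

What stands at the end of the step? The product is `CC[C@:6]1(C(=O)OC)[CH2:4][CH:7]=[N:1][NH:2]1`, a five-membered ring of C6, N2, N1, C7 and C4. C4 is now a ring methylene between C7 and C6, and N2 keeps its hydrogen. C6 holds four different groups, N2, C4, the ethyl group and the ester group, and the drawing gives it one configuration.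

How high is the barrier of this step?

Energies are electronic, at B3LYP-D3(BJ)/def2-SVP; the barrier is counted from the complex of the two partners; each number in a solvent rests on single points at the gas-phase geometries and is set against the gas phase; 0.5 kcal/mol or less counts as about the same. For this step the calculation finds a barrier of 8.8 kcal/mol in the gas phase.

In the conductor-like model acetonitrile lowers the barrier by 1.3 kcal/mol and toluene lowers it by 0.7 kcal/mol. In SMD acetonitrile lowers the barrier by 1.3 kcal/mol and toluene lowers it by 0.8 kcal/mol. The conductor-like model and SMD lie within 0.5 kcal/mol of each other in the barrier, for each solvent.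

By charge is meant the IAO charge. The labelled atoms are C7, N1 and N2 of the chain and C4 and C6 of the double bond, and at them C7-C4 and N2-C6 form, C7-N1 drops to a double bond and C4-C6 drops to a single bond. The labelled atoms bear 0.22 e less charge, whatever its sign, at the transition state than at the reactant end of the path. In every 100 steps computed alike whose labelled atoms bear over 0.10 e less charge, signs aside, at the transition state, acetonitrile in the conductor-like model lowers the barrier in 31, raises it in 33 and leaves it about the same in 36: this step belongs to the 31 with the lower barrier; in SMD acetonitrile lowers this step's barrier.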